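`CC[N:3]=[N+:7]=[N-:6].C[C:2]#[C:8]c1cccnc1>>CC[n:3]1[n:7][n:6][c:8](-c2cccnc2)[c:2]1C`

`C=C[N:3]=[N+:7]=[N-:6].C[C:2]#[C:8]c1cccnc1>>C=C[n:3]1[n:7][n:6][c:8](-c2cccnc2)[c:2]1C`

The pair shown is made of two reactions of a single class: from left to right as drawn, a 1,3-dipolar cycloaddition of an azide to an alkyne each time.

Same in the ethyl member and the vinyl member: the alkyne, with C2 and C8 joined by a triple bond, a methyl group on C2 and a pyridine ring on C8. The left-hand side of each reaction is that alkyne plus an azide, the chain N3, N7, N6, as two separate molecules. The right-hand side is one molecule, built on a five-membered ring N3, N7, N6, C8, C2 with three neighbouring nitrogens. New on the right: N3-C2 and N6-C8, two bonds that close the ring. Gone: the triple bond C2-C8 and the drawn double bonds N3-N7 and N7-N6, with all three atom pairs still bonded, now as ring bonds. The formal charges on N7 and N6 are gone as well. The one change between the members is the group on N3: an ethyl group in the ethyl member, and in the vinyl member a vinyl group, two carbons with their own carbon-carbon double bond. In each member that group sits directly on N3, an atom whose bonds change, on the left-hand side and on the right-hand side alike.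

Neither the kind of energy nor the medium changes: each number is an electronic reaction energy in the gas phase; a difference of 1.0 kcal/mol or less is too close to call; above that, the lower reaction energy is the more negative or less positive one; the four numbers rest on the structures optimised at B3LYP-D3(BJ)/def2-SVP; for both members the reaction energy is taken between the separate, relaxed molecules of the two sides, right-hand side less left-hand side.

Taken at B3LYP-D3(BJ)/def2-SVP, the reaction energy is -73.7 kcal/mol in the ethyl member's case and -69.6 kcal/mol in the vinyl member's: the ethyl member is lower in reaction energy by 4.1 kcal/mol.

For the reaction energy at ωB97M-V/def2-TZVP the calculation returns -74.6 kcal/mol for the ethyl member and -70.6 kcal/mol for the vinyl member: the ethyl member is lower in reaction energy by 4.0 kcal/mol.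

Subtracting the ethyl member's reaction energy from the vinyl member's gives the energy of a formal exchange: the vinyl member's reaction forwards, the ethyl member's backwards.

From B3LYP-D3(BJ)/def2-SVP to ωB97M-V/def2-TZVP, -0.9 kcal/mol is the shift of the ethyl member's reaction energy and -1.0 kcal/mol that of the vinyl member's: the difference goes from +4.1 kcal/mol to +4.0 kcal/mol, a change of 0.1 kcal/mol.

From 327 reactions of this class 420 pairs were formed and counted: the median shift of a reaction energy is 0.6 kcal/mol in size, the median change of a difference 0.4 kcal/mol; eight in ten differences change by 0.8 kcal/mol or less; for the 264 pairs that can be ranked at B3LYP-D3(BJ)/def2-SVP, the ranking at ωB97M-V/def2-TZVP is the same in 237, reversed in none and too close to call in 27; that count includes this pair.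

Looking ahead to the next pair of this class, carry the difference at B3LYP-D3(BJ)/def2-SVP over unchanged; eight times out of ten the difference at ωB97M-V/def2-TZVP lies within 0.8 kcal/mol of that; in 237 of the 264 ranked pairs the lower member stays the same; one reaction energy alone shifts by 0.6 kcal/mol in the median, more than the 0.4 kcal/mol of a difference but short of double; agreement between the two settings is counted; the accuracy of either level is a separate matter.

The rule, applied to this pair, misses by 0.1 kcal/mol, within the 0.8 kcal/mol allowed; the ethyl member stays the lower member, at B3LYP-D3(BJ)/def2-SVP and at ωB97M-V/def2-TZVP.

How often such an estimate holds was counted on some computed cases of the class; for further cases it may hold less often.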